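`[CH:3]#[N+:8][O-:9].CCS(=O)(=O)[C:1]#[N:6]>>CCS(=O)(=O)[c:1]1[o:9][n:8][cH:3][n:6]1`

`C[C:3]#[N+:8][O-:9].CCS(=O)(=O)[C:1]#[N:6]>>CCS(=O)(=O)[c:1]1[o:9][n:8][c:3](C)[n:6]1`

Read from left to right, both reactions drawn here are of one class: each is a 1,3-dipolar cycloaddition of a nitrile oxide to a cyano group.

Same in both: the partner, an ethyl sulfone whose sulfur carries a cyano group, with C1 bound to the sulfur and triple-bonded to N6. Same too is the reacting chain of the nitrile oxide, C3, N8, O9, with a triple bond C3-N8, a formal plus charge on N8 and a formal minus charge on O9. Two bonds form in each reaction: C3-N6 and O9-C1. They link the two ends of the chain to the two ends of the cyano group, and the five reacting atoms close into a ring. C3-N8 and N6-C1, triple in the reactants, are double bonds in the drawn ring. No bond breaks as drawn. The one group that differs sits directly on C3, a reacting atom, the carbon of the new bond to N6. The hydrogen member has a hydrogen there; the methyl member has a methyl group. Each product is an oxadiazole, its ring running C1, O9, N8, C3, N6, with the ethylsulfonyl group on C1 and the varied group still on C3.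

For either member a barrier is the height above the separated molecules; a gap is called only where it is larger than 1.0 kcal/mol; the level B3LYP-D3(BJ)/def2-SVP and the gas phase apply to every barrier here; each structure is optimised at B3LYP-D3(BJ)/def2-SVP, and the harmonic frequencies are computed on it at the same level; 298.15 K and 1 atm, ideal gas, are the conditions of the free energies; the free energy, unlike the electronic energy, counts that two separate molecules give up free motion to reach one saddle point.

The hydrogen member comes to a barrier of 7.5 kcal/mol in electronic energy, the methyl member to one of 4.1 kcal/mol; between the two lies a gap of 3.4 kcal/mol, the methyl member being the lower.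

In free energy one finds a barrier of 20.1 kcal/mol for the hydrogen member and of 16.5 kcal/mol for the methyl member; between the two lies a gap of 3.6 kcal/mol, the methyl member being the lower.

The hydrogen member's barrier moves by +12.6 kcal/mol from electronic energy to free energy, the methyl member's by +12.4 kcal/mol; the gap between the two, counted as the methyl member's barrier less the hydrogen member's, changes from -3.4 kcal/mol to -3.6 kcal/mol, by 0.2 kcal/mol.

With 60 pairs of 45 reactions of this class counted, the median size of a barrier's move is 12.4 kcal/mol, that of a gap's move 0.7 kcal/mol; 1.2 kcal/mol or less is the move of eight gaps in ten; the order that is called in electronic energy, in 44 pairs, stands in free energy in 36, is turned round in none and is too close to call in 8; the count takes in this pair too.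

With a further pair of the class in view, take the gap in electronic energy as the estimate of the gap in free energy, usually to within 1.2 kcal/mol; against a gap's 0.7 kcal/mol, a barrier's own median move is 12.4 kcal/mol: twice as much or more; these numbers leave aside how near the harmonic treatment comes to the truth.

With 0.2 kcal/mol, the move of this pair's gap lies within the allowance of 1.2 kcal/mol; the pair's order holds: the methyl member has the lower barrier in electronic energy and in free energy.

How often such an estimate holds was counted on some computed cases of the class; for further cases it may hold less often.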